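`C/[CH:4]=[NH+:2]/[CH-:8]O.O1[CH2:3][CH2:9]1`

Two bonds have to form, C8-C3 and C4-C9, and one has to break, C3-C9. C4-N2 drops to a single bond in the same step. The open-chain reactant `C/[CH:4]=[NH+:2]/[CH-:8]O` carries a methyl group on C4 and a hydroxyl group on C8, with a formal positive charge on N2 and a formal negative charge on C8. The other reactant, `O1[CH2:3][CH2:9]1`, is a three-membered ring of one oxygen atom, C3 and C9. The bond lost is the carbon-carbon bond of that ring, and the oxygen atom stays bonded to both carbons. N2 keeps its hydrogen, C8 its hydroxyl group and C4 its methyl group. The product `C[CH:4]1[CH2:9]O[CH2:3][CH:8](O)[NH:2]1` holds a six-membered ring made up of C4, N2, C8, C3, the oxygen atom and C9.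

The saddle point of this step and the minima on both sides were optimised at B3LYP-D3(BJ)/def2-SVP in the gas phase; every other level named below is a single-point energy on those structures. How high does the saddle point stand above the two reactants? How far does that number differ from level to level? Barriers are counted from the separated molecules; unless something else is named they are given in electronic energy, in the gas phase, at B3LYP-D3(BJ)/def2-SVP. On the optimised structures the calculation gives the step a barrier of 34.4 kcal/mol in electronic energy above the separated molecules at B3LYP-D3(BJ)/def2-SVP in the gas phase. Single-point energies on those structures give the step a barrier of 40.5 kcal/mol in electronic energy above the separated molecules at B3LYP/def2-SVP//B3LYP-D3(BJ)/def2-SVP in the gas phase. The next level in line, with another functional and another basis set, yields a barrier of 39.1 kcal/mol in electronic energy above the separated molecules at M06-2X/def2-TZVP//B3LYP-D3(BJ)/def2-SVP in the gas phase. For the remaining level the computed value is a barrier of 38.1 kcal/mol in electronic energy above the separated molecules at ωB97M-V/def2-TZVP//B3LYP-D3(BJ)/def2-SVP in the gas phase.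

What does the dispersion term contribute? At B3LYP-D3(BJ)/def2-SVP, in electronic energy, the D3(BJ) dispersion term lowers the barrier, counted from the separated molecules, by 6.1 kcal/mol. How far do the other two levels stand from the geometry's own level? Going from B3LYP-D3(BJ)/def2-SVP to M06-2X/def2-TZVP//B3LYP-D3(BJ)/def2-SVP, in electronic energy in the gas phase, raises the barrier, counted from the separated molecules, by 4.7 kcal/mol. The remaining level stands against the same reference. Going from B3LYP-D3(BJ)/def2-SVP to ωB97M-V/def2-TZVP//B3LYP-D3(BJ)/def2-SVP, in electronic energy in the gas phase, raises the barrier, counted from the separated molecules, by 3.7 kcal/mol.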